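`C[C:4](=[O:1])[O:6][CH2:2][CH2:5]c1cccc(C(F)(F)F)c1`

The question is how high the barrier of this step is and how that number depends on the choices behind it. C5 carries H5 and the aryl ring with its trifluoromethyl group. C2 is the methylene next to it, bound to O6 of the ester group. C4 is the ester carbon, bearing a methyl group, O6 and the carbonyl oxygen O1. The reaction as drawn is `C[C:4](=[O:1])[O:6][CH2:2][CH2:5]c1cccc(C(F)(F)F)c1>>C[C:4]([OH:1])=[O:6].FC(F)(F)c1cccc([CH:5]=[CH2:2])c1`. H5-O1 forms, H5-C5 breaks and C2-O6 breaks. C5-C2 rises to a double bond, O6-C4 rises to a double bond and C4-O1 drops to a single bond. The reacting atoms form a ring of six atoms at the transition state.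

The step drawn here, read from left to right, is an ester pyrolysis (syn elimination of an acid from a carboxylic or carbonic ester).

The forecaster reasoned that conjugation of the developing C5-C2 double bond with the ring should ease the barrier somewhat. The forecaster argued that the trifluoromethyl group should help the transfer of H5 and should weaken any positive character at C2, and that the two effects would roughly offset. The barrier should then sit somewhat below those of unactivated alkyl esters. For the overall energy, the forecaster reasoned that a carbon-oxygen bond and a carbon-hydrogen bond would be traded for a carbon-carbon pi bond and an oxygen-hydrogen bond. That trade should cost energy, and conjugation of the new vinyl group with the ring should offset part of the cost.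

Now the numbers. What follows is electronic energy at ωB97M-V/def2-TZVP on geometries from B3LYP-D3(BJ)/def2-SVP in the gas phase, with each barrier counted from the reactant at its lowest located minimum, wherever nothing else is named. The calculation gives a 49.6 kcal/mol barrier above the reactant at its lowest located minimum, in electronic energy at ωB97M-V/def2-TZVP//B3LYP-D3(BJ)/def2-SVP in the gas phase. The blind forecast of 44.0 kcal/mol for the barrier in electronic energy above the reactant at its lowest located minimum at ωB97M-V/def2-TZVP//B3LYP-D3(BJ)/def2-SVP in the gas phase lies 5.6 kcal/mol under the calculated value.

From where is the barrier counted? The path has a starting minimum of its own, and the same saddle point carries a 47.6 kcal/mol barrier above the minimum at the reactant end of the path, in electronic energy at ωB97M-V/def2-TZVP//B3LYP-D3(BJ)/def2-SVP in the gas phase.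

Next comes the level of theory. One set of structures, the saddle point and the minima on both sides as optimised at B3LYP-D3(BJ)/def2-SVP, gives a barrier in electronic energy above the reactant at its lowest located minimum in the gas phase of 45.9 kcal/mol at B3LYP-D3(BJ)/def2-SVP, 48.7 kcal/mol at B3LYP/6-31G(d), 51.0 kcal/mol at M06-2X/6-311+G(d,p) and 49.6 kcal/mol at ωB97M-V/def2-TZVP. Taken one at a time, in electronic energy in the gas phase, the change from B3LYP-D3(BJ)/def2-SVP to B3LYP/6-31G(d)//B3LYP-D3(BJ)/def2-SVP raises the barrier, counted from the reactant at its lowest located minimum, by 2.8 kcal/mol. In the same way, in electronic energy in the gas phase, the change from B3LYP-D3(BJ)/def2-SVP to M06-2X/6-311+G(d,p)//B3LYP-D3(BJ)/def2-SVP raises the barrier, counted from the reactant at its lowest located minimum, by 5.1 kcal/mol.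

Continuum solvent comes last. Going from the gas phase to a conductor-like polarizable continuum model of acetonitrile at B3LYP-D3(BJ)/def2-SVP, in electronic energy, moves the barrier, counted from the reactant at its lowest located minimum, by 0.7 kcal/mol: the two values count as about the same. Going from the gas phase to the SMD (solvation model based on density) continuum model of acetonitrile at B3LYP-D3(BJ)/def2-SVP, in electronic energy, moves the barrier, counted from the reactant at its lowest located minimum, by 0.3 kcal/mol: the two values count as about the same. Going from the gas phase to a conductor-like polarizable continuum model of toluene at B3LYP-D3(BJ)/def2-SVP, in electronic energy, moves the barrier, counted from the reactant at its lowest located minimum, by 0.4 kcal/mol: the two values count as about the same. Going from the gas phase to the SMD (solvation model based on density) continuum model of toluene at B3LYP-D3(BJ)/def2-SVP, in electronic energy, moves the barrier, counted from the reactant at its lowest located minimum, by 0.0 kcal/mol: the two values count as about the same.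

There remains where the step leads. The path ends in a reaction energy of 8.3 kcal/mol between the minima at the two ends of the path, in electronic energy at ωB97M-V/def2-TZVP//B3LYP-D3(BJ)/def2-SVP in the gas phase. It also shows a reaction energy of 7.2 kcal/mol between the minima at the two ends of the path, in electronic energy at B3LYP-D3(BJ)/def2-SVP in the gas phase. The step has a reaction energy of 17.1 kcal/mol between the separate, relaxed molecules of the two sides, in electronic energy at ωB97M-V/def2-TZVP//B3LYP-D3(BJ)/def2-SVP in the gas phase. The blind forecast of 10.0 kcal/mol for the reaction energy in electronic energy between the separate, relaxed molecules of the two sides at ωB97M-V/def2-TZVP//B3LYP-D3(BJ)/def2-SVP in the gas phase lies 7.1 kcal/mol under the calculated value.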